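The methoxy member: `COc1c[n:7][c:2]([N:4]=[N+:1]=[N-:6])s1>>COc1c[n:7]2[c:2](s1)[n:4][n:1][n:6]2`

The trifluoromethyl member: `FC(F)(F)c1c[n:7][c:2]([N:4]=[N+:1]=[N-:6])s1>>FC(F)(F)c1c[n:7]2[n:6][n:1][n:4][c:2]2s1`

As drawn, from left to right, either reaction is an azide-tetrazole ring closure.

Same in both: a five-membered thiazole ring holding sulfur, C2, the ring nitrogen N7 and two further carbons. An azide chain hangs on C2, bonded through N4, with N1 in the middle and N6 at the free end. N1 carries the formal plus charge, N6 the formal minus. Each reaction is one molecule closing on itself, with no second partner. The end atom N6 bonds to the ring nitrogen, so N7-N6 forms; as drawn, no bond breaks. The drawing also shifts the bonding around the new ring: C2-N4 rises to a double bond, and N7-C2 and N4-N1 each drop to a single bond.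

The one changed group sits on the ring carbon bonded to sulfur: a methoxy group in the methoxy member, a trifluoromethyl group in the trifluoromethyl member. That carbon is bonded to neither C2 nor N7. Sulfur separates it from C2 and the ring's hydrogen-bearing carbon separates it from N7, so the group sits further off from the reacting atoms. The products are bicyclic: a new five-membered tetrazole ring of N7, C2, N4, N1 and N6, fused to the thiazole ring along N7-C2, with each member's group still in its place.

For either member a barrier is the height above the reactant at its lowest located minimum; no lower barrier is named where the two lie within 1.0 kcal/mol; the geometries come from B3LYP-D3(BJ)/def2-SVP for both kinds of energy, the harmonic frequencies from the same level; all barriers here come from one level, B3LYP-D3(BJ)/def2-SVP, in the gas phase; the free energies are for 298.15 K, each molecule taken as an ideal gas at 1 atm.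

The methoxy member's barrier stands at 24.5 kcal/mol and the trifluoromethyl member's at 25.1 kcal/mol in electronic energy; the gap, 0.6 kcal/mol, is too close to call.

In free energy one finds a barrier of 24.1 kcal/mol for the methoxy member and of 25.6 kcal/mol for the trifluoromethyl member; between the two lies a gap of 1.5 kcal/mol, the methoxy member being the lower.

Going from electronic energy to free energy, the barrier of the methoxy member moves by -0.4 kcal/mol, that of the trifluoromethyl member by +0.5 kcal/mol; taken as the trifluoromethyl member's barrier less the methoxy member's, the gap is +0.6 kcal/mol in electronic energy and +1.5 kcal/mol in free energy, a move of 0.9 kcal/mol.

With 424 pairs of 368 reactions of this class counted, a single barrier moves by a median of 0.3 kcal/mol, the gap of a pair by a median of 0.1 kcal/mol, signs left aside; eight of ten gaps keep within 0.3 kcal/mol; where the gap is called in electronic energy, in 82 pairs, the order holds in free energy in 79, turns in none and is too close to call in 3; this pair is one of those counted.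

If a further pair of this class is in question, the gap in electronic energy carries over to free energy as it is, within 0.3 kcal/mol in eight cases of ten; against a gap's 0.1 kcal/mol, a barrier's own median move is 0.3 kcal/mol: twice as much or more; what is counted is how the change of the kind of energy carries through a pair, not the error of the harmonic treatment.

The gap of this pair moves by 0.9 kcal/mol, which lies beyond the 0.3 kcal/mol of eight in ten; too close to call in electronic energy, the pair's order is called in free energy: the methoxy member has the lower barrier.

How often such an estimate holds was counted on some computed cases of the class; for further cases it may hold less often.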